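`Clc1ccc([C:2]2=[CH:8][CH2:11][CH:10]=[CH:5][CH2:4]2)cc1`

The bonds that have to be made and broken are these: H11-H4 forms, while H11-C11 and C4-H4 break, in the step `Clc1ccc([C:2]2=[CH:8][CH2:11][CH:10]=[CH:5][CH2:4]2)cc1>>Clc1ccc(-[c:2]2[cH:8][cH:11][cH:10][cH:5][cH:4]2)cc1.[H][H]`. The step drawn here, read from left to right, is a loss of dihydrogen from a cyclohexa-1,4-diene to an arene.

The reactant, `Clc1ccc([C:2]2=[CH:8][CH2:11][CH:10]=[CH:5][CH2:4]2)cc1`, holds two six-membered rings joined by one bond: a chlorophenyl group and the ring in which the change takes place. In that second ring, C2 bears the chlorophenyl group and is drawn with a double bond to C8, and C5 is drawn with a double bond to C10. C11 and C4 stand between these two double bonds, one on each side, and each carries two hydrogens. One hydrogen leaves from each of these carbons: H11 from C11 and H4 from C4. C11 and C4 are not neighbours: C8 and C2 link them on one side, C10 and C5 on the other. The new bond H11-H4 therefore joins hydrogens that come from opposite corners of the ring.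

The remaining ring bonds belong to the change as well. C11-C8, C11-C10, C2-C4 and C4-C5 are drawn single in the reactant, C8-C2 and C5-C10 double, and in `Clc1ccc(-c2ccccc2)cc1` the same atoms make up the arene ring, with `[H][H]` as the second product. What the drawing supplies is the bookkeeping: three bonds that form or break, and six ring bonds beside them. It supplies no energy and no sequence.

That leaves the questions. How high is the barrier? Where along the path does the transition state lie? Do H11-C11 and C4-H4 change together or one after the other? And how many stages does the path have?

Throughout, the level is B3LYP-D3(BJ)/def2-SVP in the gas phase and the energies are given in electronic energy, unless something else is named; a barrier is counted from the minimum at the reactant end of the path. Bond orders are Wiberg bond orders in the IAO basis.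

The computed path is best followed through three contacts: the one between H11 and H4, and the two that tie those hydrogens to the ring, H11-C11 and C4-H4. Each is read twice, as a distance and as a bond order. The first place to look is on the climb, at these three contacts side by side. At 26% of the stretch of the path in which the bonds change the electronic energy at B3LYP-D3(BJ)/def2-SVP in the gas phase is 43.1 kcal/mol above the minimum at the reactant end of the path, with H11-H4 at 1.18 Å (bond order 0.25), H11-C11 at 1.40 Å (0.62), C4-H4 at 1.39 Å (0.63).

The next thing to look for is the top of the climb and its place on the path. The transition state comes at 36% of the stretch of the path in which the bonds change, and judged by how far the bond changes have come, the transition state is central. The climb to that saddle point comes out as a 46.0 kcal/mol barrier in electronic energy above the minimum at the reactant end of the path at B3LYP-D3(BJ)/def2-SVP in the gas phase. Beside it stands a 49.2 kcal/mol barrier in electronic energy above the minimum at the reactant end of the path at ωB97M-V/def2-TZVP//B3LYP-D3(BJ)/def2-SVP in the gas phase.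

The two carbon-hydrogen bonds that break are the next matter, one on each side of the ring. The drawing alone leaves open whether they go as a pair. Along the path H11-C11 and C4-H4 change together, and H11-C11 and C4-H4 are about equally far along at the transition state. As for the stages, the path has a single stage.

The last place to look lies beyond the saddle point, at the same three contacts, with H11 and H4 as the pair to watch. At 95% of the stretch of the path in which the bonds change the electronic energy at B3LYP-D3(BJ)/def2-SVP in the gas phase is 21.4 kcal/mol above the minimum at the reactant end of the path, with H11-H4 at 0.77 Å (bond order 0.93), H11-C11 at 2.10 Å (0.05), C4-H4 at 2.08 Å (0.05). The point at 95% of that stretch is not the path's end: its energy stands 24.3 kcal/mol above the minimum at the product end of the path. The calculation finds a reaction energy in electronic energy between the minima at the two ends of the path at B3LYP-D3(BJ)/def2-SVP in the gas phase that comes to -2.9 kcal/mol.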